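In `C[Si](C)(C)O[C@H:8]1[CH2:5][C:1](=O)[CH2:6]1>>C[Si](C)(C)O[CH:8]=[CH2:6].O=[C:1]=[CH2:5]`, what becomes of the bonds C5-C8, C6-C1, C5-C1 and C8-C6, and which molecules stand on each side of the arrow?

The step drawn here, read from left to right, is a [2+2] cycloreversion of a cyclobutanone to a ketene and an alkene.

C5-C8 and C6-C1 break. No bond is new between atoms that are unbonded on the reactant side. C5-C1 rises to a double bond, and C8-C6 rises to a double bond.

The reactant side holds one molecule, `C[Si](C)(C)O[CH:8]1[CH2:5][C:1](=O)[CH2:6]1`, with a four-membered ring. C1 is the carbonyl carbon of that ring, and it is bonded to the methylene carbons C5 and C6. C8 is bonded to both of these methylene carbons and carries one hydrogen and the trimethylsilyloxy group, attached through its oxygen. C8 is not a stereocentre; it has a stereo mark in the reaction drawing only because the labels tell C5 from C6.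

The product side holds two molecules, and the ring atoms divide between them in pairs. `[CH2:6]=[CH:8]O[Si](C)(C)C` is the alkene, made up of C8 and C6: C8 bears the hydrogen and the trimethylsilyloxy group, and C6 is a methylene end. `[CH2:5]=[C:1]=O` is the ketene, made up of C1 and C5: C1 bears the oxygen through a double bond, and C5 is a methylene end.

Each reaction energy is taken between the separate, relaxed molecules of the two sides; all energies are electronic energies in the gas phase; the geometries come from B3LYP-D3(BJ)/def2-SVP and stay the same at both levels. This step's reaction energy is 24.7 kcal/mol at B3LYP-D3(BJ)/def2-SVP and 18.4 kcal/mol at B3LYP-D3(BJ)/def2-TZVP; that is a shift of -6.3 kcal/mol. Over 53 counted steps of this class, the median shift is -6.6 kcal/mol, with eight of ten between -7.3 kcal/mol and -6.1 kcal/mol; this step, one of those counted, lies inside that span. For a further step in this class, take 6.6 kcal/mol off its reaction energy at B3LYP-D3(BJ)/def2-SVP to estimate the one at B3LYP-D3(BJ)/def2-TZVP, allowing 0.7 kcal/mol, that span's farthest reach from its median; the margin tells how well the one level can stand in for the other in this class, not how accurate either is. On this step: 24.7 kcal/mol less 6.6 kcal/mol gives 18.1 kcal/mol; the value computed at B3LYP-D3(BJ)/def2-TZVP is 18.4 kcal/mol, a gap of 0.3 kcal/mol, inside the margin.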